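`C/[CH:1]=[CH:8]/[CH:6]=[CH2:9].Clc1ccccc1[CH:4]=[O:3]`

C4 is the carbonyl carbon of an aldehyde. It carries a 2-chlorophenyl ring in one reaction, `C/[CH:1]=[CH:8]/[CH:6]=[CH2:9].Clc1ccccc1[CH:4]=[O:3]>>C[C@@H:1]1[CH:8]=[CH:6][CH2:9][C@H:4](c2ccccc2Cl)[O:3]1`, and a cyclobutyl ring in the other, `C/[CH:1]=[CH:8]/[CH:6]=[CH2:9].C1CC([CH:4]=[O:3])C1>>C[C@@H:1]1[CH:8]=[CH:6][CH2:9][C@H:4](C2CCC2)[O:3]1`. The diene is the same in both, with a methyl group on C1 and a bare methylene end at C9.

Which bonds change? Two bonds form, C9-C4 and C1-O3, and a six-membered ring closes. C6-C8 rises to a double bond, while C9-C6, C8-C1 and C4-O3 drop to single bonds. The group that varies stands directly on C4, an atom that gains a bond.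

What should this change do to the barrier? The forecaster reasoned that the aryl ring would conjugate with the carbonyl and lower its empty orbital. It reasoned that the ortho chlorine would withdraw electrons and make C4 more electrophilic. The cyclobutyl group was thought to donate electrons and make the aldehyde a poorer partner. The forecaster concluded that the 2-chlorophenyl member would have the lower barrier, and it guessed a definite size for the gap.

Unless something else is named, barriers are counted from the separated molecules and given in electronic energy, in the gas phase, at ωB97M-V/def2-TZVP//B3LYP-D3(BJ)/def2-SVP. The blind forecast that the 2-chlorophenyl member would have the lower barrier holds: the barrier in electronic energy above the separated molecules at ωB97M-V/def2-TZVP//B3LYP-D3(BJ)/def2-SVP in the gas phase for the cyclobutyl member, 22.1 kcal/mol, is higher than that for the 2-chlorophenyl member, 19.9 kcal/mol. As to the size of the separation, the blind forecast of 4.0 kcal/mol for the gap by which the 2-chlorophenyl member would lie below the other, both barriers taken in electronic energy above the separated molecules at ωB97M-V/def2-TZVP//B3LYP-D3(BJ)/def2-SVP in the gas phase, came out 1.8 kcal/mol too large, which counts as a hit. With the group on C4 as the one change, the barrier in electronic energy above the separated molecules at ωB97M-V/def2-TZVP//B3LYP-D3(BJ)/def2-SVP in the gas phase of the cyclobutyl member lies 2.2 kcal/mol above that of the 2-chlorophenyl member.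

What do the two transition states look like? In each member the reacting atoms form a ring of six atoms, endo in shape. Charges are IAO charges and bond orders are Wiberg bond orders in the IAO basis, at B3LYP-D3(BJ)/def2-SVP.

How much charge sits on the carbon that carries the group? The calculation finds 0.15 e on C4 at the transition state of the 2-chlorophenyl member and 0.17 e on C4 at the transition state of the cyclobutyl member.

What of the forming bonds and the other reacting atoms? Across them, the two members are about the same in the mean share of their change in bond order that the two forming bonds have made, the charge on C9, the charge on C1 and the charge on O3, all at the transition state. As for the place of the saddle point along the path, the transition state is central in both members.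

How evenly do C9-C4 and C1-O3 change? The synchronicity at the transition state of the cyclobutyl member, 0.84, is smaller than that at the transition state of the 2-chlorophenyl member, 0.91.

Where does the step end? The reaction energy in electronic energy between the separate, relaxed molecules of the two sides at ωB97M-V/def2-TZVP//B3LYP-D3(BJ)/def2-SVP in the gas phase for the cyclobutyl member, -29.2 kcal/mol, is lower than that for the 2-chlorophenyl member, -27.8 kcal/mol.

One question remains: how far does the effect on the barrier hang on the method? The barrier in electronic energy above the separated molecules at B3LYP-D3(BJ)/def2-SVP in the gas phase for the cyclobutyl member, 17.4 kcal/mol, is higher than that for the 2-chlorophenyl member, 15.3 kcal/mol.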